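As drawn, the central carbon of `C/[N:3]=[C:6](\c1ccc(C#N)cc1)[N:5]=[N+:7]=[N-:1]` is C6, and it has three neighbours. One is a benzene ring, which carries a cyano group at the para position. The second is N3, joined to C6 by a double bond, and the third is N5, joined to C6 by a single bond. N3 bears a methyl group, its one substituent besides C6. N5 begins a chain of three nitrogen atoms: N5 is doubly bonded to N7, N7 is doubly bonded to N1, and N1 is the end of the chain. N7 has a formal positive charge and N1 a formal negative charge, and the molecule as a whole is neutral.

The reaction takes place within this one molecule. The new bond N3-N1 forms, joining the nitrogen that bears the methyl group to the end of the nitrogen chain. It is the one bond that forms, and as drawn none breaks. N3-C6, N5-N7 and N7-N1, each double in the drawing of the reactant, and C6-N5, single in that drawing, all remain as connections and become bonds of the new ring.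

The product `C[n:3]1[n:1][n:7][n:5][c:6]1-c1ccc(C#N)cc1` holds a five-membered ring of four nitrogen atoms and one carbon atom, and it is drawn with no formal charges. Going round the ring, the atoms run N3, C6, N5, N7, N1. The methyl group remains on N3, which is now a ring atom. The benzene ring remains on C6, the one carbon of the new ring, and N5, N7 and N1 carry no substituents. The cyano group remains at the para position of the benzene ring, outside the new ring.

As drawn, this reaction is an azide-tetrazole ring closure; a card of that class is counted over 34 such reactions that we have computed ourselves, each with a path that joins its two ends; all of them start from an N-methylimidoyl azide. The level is ωB97M-V/def2-TZVP//B3LYP-D3(BJ)/def2-SVP in the gas phase, the energies are electronic, and a barrier counts from the minimum at the reactant end of the path. The card's barriers have a median of 13.8 kcal/mol; eight of ten lie between 13.6 kcal/mol and 14.0 kcal/mol. As an estimate for a member left out, the median of the others has a mean absolute error of 0.2 kcal/mol; for 100% of the members it lies within two kcal/mol. Left out in its turn, this reaction is given 13.8 kcal/mol. The barrier from the calculation itself is 13.9 kcal/mol. Among the card's barriers this one lies at the upper edge of the span that holds eight of ten. The estimate came out 0.1 kcal/mol too low, a miss about as large as the card's mean error of 0.2 kcal/mol. At the saddle point, for N3-N1 the card's middle eight tenths run from 2.18 Å to 2.20 Å, the card's estimate is 2.19 Å, the calculated length 2.19 Å. As judged by how far its bonds have changed, the saddle point is early.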